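`C[CH:7](C)[CH:6]=O.O[NH2:8]`

Two methyl groups and a hydrogen sit on C7, and C6 next to it is the carbonyl carbon of an aldehyde, with a doubly bonded oxygen and a hydrogen of its own. In hydroxylamine, N8 bears a hydroxyl group, H8 and one further hydrogen. Both molecules are neutral as drawn. The step reads `C[CH:7](C)[CH:6]=O.O[NH2:8]>>C[CH2:7]C.O=[CH:6][NH:8]O`.

In this step, as in every member of its class, a carbon-hydrogen bond forms, a carbon-nitrogen bond forms, a carbon-carbon bond breaks and a hydrogen-nitrogen bond breaks; the members are steps that start from two molecules, all from a public data set and recomputed here. The sorting looks at the changing bonds and at which of them share an atom, at nothing beyond in the molecules; the members hold up to 10 non-hydrogen atoms.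

Which atoms do the changes part and join? C7-C6 breaks, which parts the carbonyl carbon from the carbon bearing the two methyl groups. C6-N8 forms, joining that carbonyl carbon to the nitrogen of the second molecule. N8-H8 breaks and C7-H8 forms, carrying H8 from nitrogen to carbon.

How do the reacting atoms stand at the saddle point? There C7, C6, N8 and H8 form a ring of four atoms, each of them belonging to two of the changing bonds.

What is new in the products? C7 now bears the former H8 in propane, `CCC`. C6 now bears N8 in the formamide `O=CNO`, an amide carbon with a hydroxyl group on its nitrogen.

The geometries come from B3LYP-D3(BJ)/def2-SVP; the barriers, electronic energies in the gas phase, count from the separated molecules. This step's barrier is 60.4 kcal/mol at B3LYP/def2-SVP and 55.6 kcal/mol at B3LYP-D3(BJ)/def2-SVP: it moves by -4.8 kcal/mol. Among the 90 steps of its class computed alike the median move is -6.2 kcal/mol; between -7.7 kcal/mol and -4.5 kcal/mol lie eight of ten: this step lies inside that span. What carries over to a next step computed alike is the barrier at B3LYP/def2-SVP plus the class's median, with an allowance of 1.7 kcal/mol, as an estimate of the barrier at B3LYP-D3(BJ)/def2-SVP: eight of ten or more of the counted steps lay inside. With nothing added this step's barrier at B3LYP/def2-SVP lies 4.8 kcal/mol from the one at B3LYP-D3(BJ)/def2-SVP; the class's median brings it to 54.2 kcal/mol, which is 1.4 kcal/mol off: within the allowance. This step belongs to the 90 steps counted.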